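The drawing `CN(C)C(=O)[C@@H:4]([CH3:2])[S@@:6](C)=[O:1]>>CN(C)C(=O)[CH:4]=[CH2:2].C[S:6][OH:1]` sets a dimethylamide group on C4, through its carbonyl carbon, and beside it on the same carbon a sulfinyl sulfur, S6. As drawn, from left to right, this step is a sulfoxide syn elimination. The left side is one molecule, `[CH3:2][C@H:4](C(=O)N(C)C)[S@@:6](C)=[O:1]`, a propanamide with two methyl groups on its nitrogen. C2 is the methyl carbon attached to C4, and H2 is one of the three hydrogens on C2. S6 bears the oxygen O1, drawn with a double bond, and a methyl group of its own. Both C4 and S6 are drawn as stereocentres. The right side has two molecules. One is `[CH2:2]=[CH:4]C(=O)N(C)C`, an acrylamide in which C2 is a methylene end. The other is `C[S:6][OH:1]`, methanesulfenic acid, in which the sulfur-oxygen bond is drawn single and O1 carries the former H2. The H2-O1 bond forms. The H2-C2 bond breaks. The C4-S6 bond breaks, and this bond is what divides the one molecule into two. C2-C4 rises to a double bond. Neither C4 nor S6 is drawn as a stereocentre on the right side. Each reaction energy is the difference between the separate, relaxed molecules of the two sides: what the product side has, less what the reactant side has; the level is B3LYP-D3(BJ)/def2-SVP in the gas phase, for geometries and harmonic frequencies too; throughout this class one molecule becomes two; 298.15 K, every species an ideal gas at 1 atm. This step has an electronic reaction energy of 17.1 kcal/mol; in free energy it stands at 0.6 kcal/mol: a correction of -16.5 kcal/mol. By itself the entropy term is -14.3 kcal/mol: each of the two products has translation and rotation of its own, where the one reactant had a single share; beside the entropy term stands -2.2 kcal/mol of zero-point energy and thermal enthalpy. Over 8,144 computed steps of every class in which one molecule becomes two (up to 24 non-hydrogen atoms), the median of the corrections is -15.1 kcal/mol and four in five fall between -17.1 kcal/mol and -13.3 kcal/mol; a step of an unknown class can go by this: take 15.1 kcal/mol off its electronic reaction energy, give or take 2.0 kcal/mol. That margin comes from the steps counted, most of which lose a small molecule, and does not hold for every class: many steps that split a molecule take off about 18 kcal/mol. For the 93 steps counted in this class alone the correction has a median of -15.5 kcal/mol and spans -17.1 kcal/mol to -14.4 kcal/mol in four cases of five; this step lies inside that range. The class's rule gives a further step's reaction energy in free energy as its electronic reaction energy less 15.5 kcal/mol, give or take 1.6 kcal/mol (how far that range reaches from its median); both margins are on the correction between the two kinds of energy, neither on the level's own error. This step by the coarser rule: 2.0 kcal/mol, against 0.6 kcal/mol from the calculation, a gap of 1.4 kcal/mol, inside that rule's margin of 2.0 kcal/mol. The class's rule, worked likewise: 17.1 kcal/mol less 15.5 kcal/mol gives 1.6 kcal/mol, 1.0 kcal/mol from the computed 0.6 kcal/mol, inside the class's margin of 1.6 kcal/mol; on this step the class's rule is the closer of the two.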